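`Cl[C:6](=[CH2:5])[CH:2]=[O:3].C1C[CH:8]=[CH:7]O1`

Student: When someone quotes "the barrier" for this cycloaddition, which number do they mean?

Tutor: Begin with the bonds. C5-C8 forms and O3-C7 forms, joining `[CH2:5]=[C:6](Cl)[CH:2]=[O:3]` to `[CH:8]1=[CH:7]OCC1` and giving `Cl[C:6]1=[CH:2][O:3][C@H:7]2OCC[C@H:8]2[CH2:5]1`. Inside the chlorinated partner, C5-C6 drops to a single bond, C2-O3 drops to a single bond, and C6-C2 rises to a double bond. In the cyclic partner, C8-C7 drops to a single bond. At the saddle point the reacting atoms form a ring of six, and the approach treated is the exo one. How high is that saddle point, and how does the answer depend on what is counted?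

A convention comes before any value: barriers are counted from the separated molecules; unless something else is named they are given in electronic energy, in the gas phase, at ωB97M-V/def2-TZVP//B3LYP-D3(BJ)/def2-SVP. Under that convention the calculation finds a barrier in electronic energy above the separated molecules at ωB97M-V/def2-TZVP//B3LYP-D3(BJ)/def2-SVP in the gas phase that comes to 17.3 kcal/mol.

Now go through the kinds of energy in turn. With the vibrational ground-state term included, the same saddle point has a barrier in electronic energy with zero-point energy above the separated molecules at ωB97M-V/def2-TZVP//B3LYP-D3(BJ)/def2-SVP in the gas phase that comes to 19.3 kcal/mol. The thermal terms lead to a barrier in enthalpy above the separated molecules at ωB97M-V/def2-TZVP//B3LYP-D3(BJ)/def2-SVP in the gas phase that comes to 18.6 kcal/mol. Free energy comes next: going from electronic energy to free energy (harmonic, 1 atm) at B3LYP-D3(BJ)/def2-SVP in the gas phase raises the barrier, counted from the separated molecules, by 15.0 kcal/mol. The result is a barrier in free energy (harmonic, 1 atm) above the separated molecules at ωB97M-V/def2-TZVP//B3LYP-D3(BJ)/def2-SVP in the gas phase that comes to 32.3 kcal/mol.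

What about the soft vibrations? In the treatment after Grimme, the entropy of each vibration is placed between that of a harmonic oscillator and that of a free rotor, closer to the rotor the softer the vibration is, while zero-point energy and enthalpy stay harmonic. Treated this way, the step has a barrier in free energy (low modes after Grimme, 1 atm) above the separated molecules at ωB97M-V/def2-TZVP//B3LYP-D3(BJ)/def2-SVP in the gas phase that comes to 32.7 kcal/mol. Changing the standard state as well yields a barrier in free energy (low modes after Grimme, 1 M) above the separated molecules at ωB97M-V/def2-TZVP//B3LYP-D3(BJ)/def2-SVP in the gas phase that comes to 30.8 kcal/mol.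

Next, keep the kind of energy and change the method. Here, with the saddle point and the minima on both sides kept as optimised at B3LYP-D3(BJ)/def2-SVP, the barrier in electronic energy above the separated molecules in the gas phase comes to 9.9 kcal/mol at B3LYP-D3(BJ)/def2-SVP, 8.9 kcal/mol at B3LYP-D3(BJ)/6-31G(d), 15.2 kcal/mol at ωB97X-D/6-311+G(d,p), 16.6 kcal/mol at ωB97X-D/def2-TZVP and 17.3 kcal/mol at ωB97M-V/def2-TZVP. As a difference against the geometry's own method, set against B3LYP-D3(BJ)/def2-SVP, ωB97X-D/def2-TZVP//B3LYP-D3(BJ)/def2-SVP raises the barrier, counted from the separated molecules, by 6.7 kcal/mol, both in electronic energy in the gas phase.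

Finally, the surroundings. For the polar medium, going from the gas phase to the SMD (solvation model based on density) continuum model of acetonitrile at B3LYP-D3(BJ)/def2-SVP, in electronic energy, lowers the barrier, counted from the separated molecules, by 2.5 kcal/mol. For the other medium, going from the gas phase to the SMD (solvation model based on density) continuum model of toluene at B3LYP-D3(BJ)/def2-SVP, in electronic energy, moves the barrier, counted from the separated molecules, by 0.8 kcal/mol, which counts as about the same.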